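Two bonds have to change in this case, `C/[N:8]=[C:2](C)/[CH:6]=[C:7](/c1ncco1)[CH3:3]>>C[NH:8]/[C:2](C)=[CH:6]\[C:7](c1ncco1)=[CH2:3]`: H3-N8 forms and H3-C3 breaks. The reactant, `C/[N:8]=[C:2](C)/[CH:6]=[C:7](\[CH3:3])c1ncco1`, is an open chain that carries one ring. N8 bears a methyl group and is doubly bonded to C2; C2 carries a second methyl group and is joined to C6; C6 is doubly bonded to C7; and C7 bears the five-membered ring, which holds one oxygen and one nitrogen, and also the methyl carbon C3, from which H3 has to leave.

The step drawn here, read from left to right, is a [1,5] sigmatropic shift of hydrogen from a methyl group, cis to the imine carbon and facing the lone pair of nitrogen, to the nitrogen of a 1-azadiene, giving a dienamine.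

In the product, `[CH2:3]=[C:7](/[CH:6]=[C:2](/C)[NH:8]C)c1ncco1`, the former H3 sits on N8, C3 has become a methylene end on C7, and N8 keeps its methyl group. The two structures hold the same atoms and differ in where H3 stands and where the double bonds lie. The chain runs N8, C2, C6, C7, C3, so H3 passes from one end of this run of five atoms to the other. Along that run the drawing changes as well: C3-C7 rises to a double bond, C7-C6 drops to a single bond, C6-C2 rises to a double bond and C2-N8 drops to a single bond. A reader with these drawings can name the changes; the height of the barrier, its place on the path and the energy of one end against the other remain open, and for these the discussion turns to the calculation.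

Unless something else is named, an energy here is an electronic energy at B3LYP-D3(BJ)/def2-SVP in the gas phase and a barrier is counted from the minimum at the reactant end of the path. Bond orders are Wiberg bond orders in the IAO basis. The path runs in one stage.

Consider H3 between N8 and C3: once 5% of the stretch of the path in which the bonds change lies behind, the electronic energy at B3LYP-D3(BJ)/def2-SVP in the gas phase has come to 8.7 kcal/mol above the minimum at the reactant end of the path; H3-N8 measures 1.91 Å (bond order 0.06), H3-C3 measures 1.10 Å (0.88).

How high does the path go? The calculation finds a barrier that comes to 23.0 kcal/mol in electronic energy above the minimum at the reactant end of the path at B3LYP-D3(BJ)/def2-SVP in the gas phase. Beside it stands a barrier that comes to 27.1 kcal/mol in electronic energy above the minimum at the reactant end of the path at ωB97M-V/def2-TZVP//B3LYP-D3(BJ)/def2-SVP in the gas phase.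

Where on the path does the summit lie? The transition state lies at 45% of the stretch of the path in which the bonds change.

How far have the bonds that form and break come at that point? Early or late is judged here by the bond orders: on average the two forming and breaking bonds have come 51% of their way at the transition state (early under 40%, late over 60%), which makes it central; the place on the way, in per cent of the stretch, is a second measure.

Back at H3, the bonds to read are H3-N8 and H3-C3: once 45% of the stretch of the path in which the bonds change lies behind, the electronic energy at B3LYP-D3(BJ)/def2-SVP in the gas phase has come to 23.0 kcal/mol above the minimum at the reactant end of the path; H3-N8 measures 1.32 Å (bond order 0.44), H3-C3 measures 1.39 Å (0.45).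

From the point at 45% of that stretch the energy has 21.3 kcal/mol yet to fall to the minimum at the product end of the path. The whole step has a reaction energy that comes to 1.7 kcal/mol in electronic energy between the minima at the two ends of the path at B3LYP-D3(BJ)/def2-SVP in the gas phase.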